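The forecaster thought first of what the hydrogen shift would leave behind. In `[CH3:5]O[c:8]1[cH:3][nH]cn1` a methoxy group hangs on the ring carbon C8, and the neighbouring ring carbon C3 carries one hydrogen. In `[CH2-:5][O+]=[C:8]1[CH2:3]NC=N1` the methoxy carbon C5 is drawn with a negative formal charge, the oxygen with a positive one, and C3 holds two hydrogens. The forecaster reasoned that the ring would give up its cyclic stabilisation. It reasoned that the carbanionic methylene would have no substituent to steady it. The product was therefore expected to lie high above the reactant.

Which bonds must change? The labelled reaction is `c1n[c:8](O[CH3:5])[cH:3][nH]1>>C1=N[C:8](=[O+][CH2-:5])[CH2:3]N1`. C5-H5 breaks and C3-H5 forms. The hydrogen H5 passes from C5 to C3, and the reacting atoms C5, the oxygen, C8, C3 and H5 make a ring of five atoms at the transition state.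

Where on the path would the saddle point lie? The forecaster argued that so costly a hydrogen transfer should have a transition state that looks like the product. It expected H5 to be close to C3 already, and it expected the bond to C5 to be clearly stretched. The new bond should be somewhat longer than an ordinary bond of carbon to hydrogen.

How high would the barrier be? The forecaster reasoned that the ring carbon would accept a hydrogen poorly until it had pyramidalised. It held that a transfer between two carbons without radical or acid-base help should be expensive. The loss of ring stabilisation and the separation of charge were expected to add to that cost.

What does the geometry look like? For the calculated saddle point there is a single imaginary frequency of 743i cm-1, and the path has a single stage. The calculation gives C5-H5 measuring 1.11 Å at the reactant end of the path. At the saddle point it gives lengths of 1.24 Å for C3-H5 and 1.85 Å for C5-H5 at the transition state, and at the far end it gives C3-H5 measuring 1.12 Å at the product end of the path.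

How far have the bonds changed? A word on the measures: bond orders are Wiberg bond orders in the IAO basis and charges are IAO charges, at B3LYP-D3(BJ)/def2-SVP. The calculation gives C3-H5 with a bond order of 0.66 at the transition state and C5-H5 with a bond order of 0.27. By these measures, on average the two forming and breaking bonds stand at 75% of their change in bond order. The ring bond next to the transfer appears as C8-C3 with a bond order of 1.11.

Where does the charge go? On the methoxy carbon the calculation finds -0.17 e on C5 at the reactant end of the path. The same atom carries -0.34 e on C5 at the transition state, and the moving hydrogen carries 0.13 e on H5.

What does the climb cost? For the energies, the level is ωB97M-V/def2-TZVP//B3LYP-D3(BJ)/def2-SVP in the gas phase and the energies are given in electronic energy, unless something else is named; a barrier is counted from the minimum at the reactant end of the path. The calculation gives a barrier of 69.8 kcal/mol in electronic energy above the minimum at the reactant end of the path at ωB97M-V/def2-TZVP//B3LYP-D3(BJ)/def2-SVP in the gas phase. For the whole step it gives a reaction energy of 68.6 kcal/mol in electronic energy between the minima at the two ends of the path at ωB97M-V/def2-TZVP//B3LYP-D3(BJ)/def2-SVP in the gas phase.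

Now the guesses, one at a time. On the place of the saddle point, the blind forecast that the transition state would be late holds: the saddle point is late. On the forming bond, the blind forecast of 1.30 Å for C3-H5 at the transition state came out 0.06 Å too long, which counts as a hit. On the breaking bond, the forecast of 1.45 Å for C5-H5 came out 0.40 Å too short. On the height, the blind forecast of 80.0 kcal/mol for the barrier in electronic energy above the minimum at the reactant end of the path at ωB97M-V/def2-TZVP//B3LYP-D3(BJ)/def2-SVP in the gas phase came out 10.2 kcal/mol too high.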